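`F/[CH:9]=[CH:5]/[CH:3]=[CH2:7].O=C[CH:2]=[CH2:1]`

Six atoms make the ring where the bonds change at the saddle point: C1, C2, C7, C3, C5, C9. I write the step out to keep it in view: `F/[CH:9]=[CH:5]/[CH:3]=[CH2:7].O=C[CH:2]=[CH2:1]>>O=C[C@@H:2]1[CH2:7][CH:3]=[CH:5][C@H:9](F)[CH2:1]1`.

I take the diene `F/[CH:9]=[CH:5]/[CH:3]=[CH2:7]`. Fluorine stands on C9. C7 is the methylene end. The other molecule is `O=C[CH:2]=[CH2:1]`. Its aldehyde group hangs on C2, and C1 is its methylene end.

Now the bonds. C7-C2 forms. C9-C1 forms. That closes a carbon ring in `O=C[C@@H:2]1[CH2:7][CH:3]=[CH:5][C@H:9](F)[CH2:1]1`. Inside the diene, C7-C3 drops to a single bond. C5-C9 drops to a single bond. C3-C5 rises to a double bond. In the other molecule, C2-C1 drops to a single bond. Six bonds change, and I have named them all. The saddle point is endo, with the diene s-cis.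

The saddle point and the minima on both sides were optimised at B3LYP-D3(BJ)/def2-SVP. Every other level is a single point on those structures.

What do I still want? How high is the barrier at the level of the geometries? What does each other level make of it? How does each answer differ from the first?

A convention comes before any energy: unless something else is named, an energy here is an electronic energy at B3LYP-D3(BJ)/def2-SVP in the gas phase, and a barrier is counted from the separated molecules.

For the approach of the two molecules the calculation finds a barrier of 10.2 kcal/mol in electronic energy above the separated molecules at B3LYP-D3(BJ)/def2-SVP in the gas phase.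

I go on through the levels by name. Without the dispersion term and in the same basis set, I get a barrier of 18.9 kcal/mol in electronic energy above the separated molecules at B3LYP/def2-SVP//B3LYP-D3(BJ)/def2-SVP in the gas phase. With the other basis set, the same saddle point has a barrier of 18.8 kcal/mol in electronic energy above the separated molecules at B3LYP/6-31G(d)//B3LYP-D3(BJ)/def2-SVP in the gas phase. Next in line stands a barrier of 12.2 kcal/mol in electronic energy above the separated molecules at M06-2X/6-31G(d)//B3LYP-D3(BJ)/def2-SVP in the gas phase. The remaining level yields a barrier of 8.4 kcal/mol in electronic energy above the separated molecules at PBE0-D3(BJ)/def2-SVP//B3LYP-D3(BJ)/def2-SVP in the gas phase.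

Now the shifts, in the same order. On the dispersion term itself: at B3LYP-D3(BJ)/def2-SVP, in electronic energy, the D3(BJ) dispersion term lowers the barrier, counted from the separated molecules, by 8.8 kcal/mol. Then the other basis set: in electronic energy in the gas phase, the change from B3LYP-D3(BJ)/def2-SVP to B3LYP/6-31G(d)//B3LYP-D3(BJ)/def2-SVP raises the barrier, counted from the separated molecules, by 8.6 kcal/mol (this shift includes the effect of dropping the dispersion correction). After that, in electronic energy in the gas phase, the change from B3LYP-D3(BJ)/def2-SVP to M06-2X/6-31G(d)//B3LYP-D3(BJ)/def2-SVP raises the barrier, counted from the separated molecules, by 2.1 kcal/mol. And to finish, in electronic energy in the gas phase, the change from B3LYP-D3(BJ)/def2-SVP to PBE0-D3(BJ)/def2-SVP//B3LYP-D3(BJ)/def2-SVP lowers the barrier, counted from the separated molecules, by 1.8 kcal/mol.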